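`[CH:9]#[N+:6][NH-:4].CC(C)O[CH:2]=[CH2:8]`

The ring of atoms in which the bonds change has five members at the saddle point: C9, N6 and N4 from one molecule, C2 and C8 from the other, in the reaction `[CH:9]#[N+:6][NH-:4].CC(C)O[CH:2]=[CH2:8]>>CC(C)O[C@H:2]1[NH:4][N:6]=[CH:9][CH2:8]1`. The nitrile imine `[CH:9]#[N+:6][NH-:4]` is a chain of three heavy atoms. C9, at one end of the chain, carries one hydrogen and is joined by a triple bond to the central atom N6, which carries a formal positive charge and no hydrogen. N6 is joined by a single bond to N4, at the other end of the chain, which carries one hydrogen and a formal negative charge. The alkene `CC(C)O[CH:2]=[CH2:8]` has its double bond between C2 and C8. C8 is a methylene end with two hydrogens. C2 carries one hydrogen and the oxygen of an isopropoxy group, and this group is the one substituent on any of the five reacting atoms. The step drawn here, read from left to right, is a 1,3-dipolar cycloaddition of a nitrile imine to an alkene.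

Two bonds form, C9-C8 and N4-C2, and each joins an end of the chain to an end of the alkene: the carbon end C9 meets the methylene end C8, and the nitrogen end N4 meets C2, the carbon that bears the oxygen. No bond breaks outright. C8-C2 drops to a single bond. C9-N6, a triple bond in the nitrile imine, is drawn as a double bond in the product. N6-N4 is drawn as a single bond on both sides of the reaction. The formal charges on N6 and N4 are absent from the product `CC(C)O[C@H:2]1[NH:4][N:6]=[CH:9][CH2:8]1`, a neutral ring of five atoms. Going round that ring gives C2, N4, N6, C9, C8 and back to C2. C2 is a stereocentre bearing the isopropoxy group and one hydrogen, N4 retains its hydrogen, C8 is a methylene link between C2 and C9, and C9 retains its hydrogen.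

A bond's progress is the share made of its change in Wiberg bond order from end to end of the path; the energies, electronic, in the gas phase, at B3LYP-D3(BJ)/def2-SVP, count from the complex of the two partners. 9.4 kcal/mol is the barrier, -57.5 kcal/mol the reaction energy. The saddle point has C9-C8 at 2.21 Å (bond order 0.29) and N4-C2 at 2.72 Å (bond order 0.13). At the saddle point the two forming bonds have come 21% of their way on the mean; its class, 273 steps computed alike, has a median of 23%, with eight of ten from 19% to 26%: this step lies inside that span. Cut in two at their median reaction energy, -56.0 kcal/mol, these steps part so: the more downhill half has its saddle points at a median of 22%, the other half at 25%: in this class the bonds have come less far at the saddle points of the more downhill steps; this step is of the more downhill half. Three classes computed alike, in the order of their median reaction energies, each with that median and with the median of how far the bonds have come at its saddle points: this step's class, 273 steps: -56.0 kcal/mol, 23%; a 1,3-dipolar cycloaddition of a diazo compound to an alkene, 657 steps: -23.3 kcal/mol, 34%; a loss of dihydrogen from a cyclohexa-1,4-diene to an arene, 45 steps: -3.4 kcal/mol, 47%. In this step's class the bonds have come within 4 points of the class's median in eight of ten or more of the steps: so much to allow for on a next step of the class; less far the more downhill that next step is. At the more reliable ωB97M-V/def2-TZVP the median reaction energy for the 1,3-dipolar cycloaddition of a diazo compound to an alkene would be about -31 kcal/mol in place of -23.3 kcal/mol.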